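Question: for the step `C=C[C:1]#[N+:4][O-:7].C[C@H](Br)[CH:3]=[O:2]>>C=C[C:1]1=[N:4][O:7][C@H:3]([C@H](C)Br)[O:2]1`, which bonds change, and what does the calculation report for its two sides?

The ring in which the bonds change is made of C1, N4, O7, C3 and O2, five atoms closed into one ring on the product side. The step drawn here, read from left to right, is a 1,3-dipolar cycloaddition of a nitrile oxide to a carbonyl group.

Two molecules stand on the left. In the nitrile oxide `C=C[C:1]#[N+:4][O-:7]`, C1 is drawn with a triple bond to N4, and it bears a vinyl group; N4 carries a formal positive charge and O7 a formal negative charge. In the aldehyde `C[C@H](Br)[CH:3]=[O:2]`, C3 is drawn with a double bond to O2, and it bears the aldehyde hydrogen and a carbon that holds bromine and a methyl group.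

One molecule stands on the right, `C=C[C:1]1=[N:4][O:7][C@H:3]([C@H](C)Br)[O:2]1`. Two bonds form: C1-O2 joins the nitrile carbon to the aldehyde oxygen, and O7-C3 joins the oxide oxygen to the aldehyde carbon. O2-C3 drops to a single bond. C1-N4, drawn triple on the left, is drawn double on the right. The formal charges on N4 and O7 are gone from the drawing. C3, drawn with no stereo mark in the aldehyde, carries one in the product.

Throughout this class two molecules become one; the geometries, the harmonic frequencies and the energies all come from one level, B3LYP-D3(BJ)/def2-SVP in the gas phase; both reaction energies are differences between the separate, relaxed molecules of the two sides, product side less reactant side; for the free energies every species is an ideal gas at 1 atm and 298.15 K; the entropy term is minus the temperature times the change of entropy, product side less reactant side, a plus sign for entropy lost. A correction of +17.8 kcal/mol leads from this step's reaction energy of -35.2 kcal/mol in electronic energy to -17.4 kcal/mol in free energy. +14.9 kcal/mol is the entropy term by itself: two freely moving molecules have become one, which trades translation and rotation for vibration; the remaining +2.9 kcal/mol of the correction comes from zero-point energy and thermal enthalpy. Whatever the class, over 30,148 computed steps in which two molecules become one, the largest with 28 non-hydrogen atoms, the corrections centre on a median of +18.1 kcal/mol, with four in five between +16.0 kcal/mol and +19.8 kcal/mol; where no class is known, the rule by the count of molecules serves: add 18.1 kcal/mol to the electronic reaction energy and keep a margin of 2.1 kcal/mol. That count is mostly of cycloadditions, though, and a whole class of any kind can lie outside its margin, often at about 15 kcal/mol. The 75 steps counted for this class have their median correction at +17.4 kcal/mol, and four in five of the corrections lie between +16.2 kcal/mol and +18.4 kcal/mol; this step's own correction lies inside that range. With the class known, add 17.4 kcal/mol to a further step's electronic reaction energy to get the one in free energy, with a margin of 1.2 kcal/mol, that range's farthest reach from its median, which covers at least four in five of the counted steps; it is the correction's spread that the margin measures: how accurate the reaction energy is at this level is another matter. The rule by the count of molecules, worked on this step, gives -17.1 kcal/mol where the calculation has -17.4 kcal/mol: 0.3 kcal/mol apart, inside that rule's margin of 2.1 kcal/mol. By the class's rule the estimate is -35.2 kcal/mol plus 17.4 kcal/mol, or -17.8 kcal/mol: a gap of 0.4 kcal/mol to the computed -17.4 kcal/mol, inside that rule's margin of 1.2 kcal/mol; of the two the rule by the count of molecules lands nearer. B3LYP-D3(BJ)/def2-SVP puts this step's electronic reaction energy too high: on the same geometries ωB97M-V/def2-TZVP gives -43.2 kcal/mol.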